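Question: what happens along the path of the reaction `C[C@@]1([N+](=O)[O-])C[C@@H:1]2[CH:8]=[CH:7][C@H:5]1[N:2]=[N:4]2>>C[C@@]1([N+](=O)[O-])C[CH:1]=[CH:8][CH:7]=[CH:5]1.[N:4]#[N:2]`, bond by bond, and where does its transition state lie?

At the reactant end of the path stands `C[C@@]1([N+](=O)[O-])C[C@@H:1]2[CH:8]=[CH:7][C@H:5]1[N:2]=[N:4]2`, a bridged bicycle with C1 and C5 as its bridgeheads. Three bridges join these two carbons. The first is the nitrogen pair, with N4 bound to C1, N2 bound to C5, and a double bond N4-N2 between them. The second is the carbon pair with the double bond C7-C8, where C8 sits on C1 and C7 sits on C5. The third also has two carbons: a methylene group on C1, and on C5 a ring carbon that bears a methyl group and a nitro group. Each pair of bridges closes a six-membered ring.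

The step drawn here, read from left to right, is a retro-Diels-Alder loss of dinitrogen from the bridged adduct of an azine and an alkene or allene.

Two bonds break: C1-N4 and N2-C5. N4-N2 rises to a triple bond. C1-C8 and C5-C7 each rise to a double bond, and C7-C8 drops to a single bond. The products are the cyclohexadiene `C[C@]1([N+](=O)[O-])C=CC=CC1` and dinitrogen, `N#N`.

For what follows, the charges are IAO charges and the bond orders are of Wiberg's kind, in the IAO basis. Do C1-N4 and N2-C5 change one after the other, or together? Along the path N2-C5 and C1-N4 change together. The path runs in one stage.

For the energies, unless something else is named, barriers are counted from the minimum at the reactant end of the path and given in electronic energy, in the gas phase, at B3LYP-D3(BJ)/def2-SVP. Where does the transition state lie? The transition state is reached at 24% of the stretch of the path in which the bonds change. The atoms to watch there are C1, N4, N2 and C5. Once 24% of the stretch of the path in which the bonds change lies behind, the electronic energy at B3LYP-D3(BJ)/def2-SVP in the gas phase has come to 6.3 kcal/mol above the minimum at the reactant end of the path; C1-N4 measures 1.80 Å (bond order 0.60), N2-C5 measures 1.84 Å (0.59).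

How high is the barrier? The calculation gives a 6.3 kcal/mol barrier above the minimum at the reactant end of the path, in electronic energy at B3LYP-D3(BJ)/def2-SVP in the gas phase. Beside it stands a 10.1 kcal/mol barrier above the minimum at the reactant end of the path, in electronic energy at ωB97M-V/def2-TZVP//B3LYP-D3(BJ)/def2-SVP in the gas phase.

How do the two breaking bonds compare at the transition state? At the transition state, N2-C5 and C1-N4 are about equally far along. And is that transition state early or late? Judged by how far the bond changes have come at the transition state, 35% on average (under 40% early, over 60% late), the transition state is early; the per cent of the stretch says where it lies on the way, which is another measure.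

Next on the path, read C1-N4 and N2-C5 again. Once 74% of the stretch of the path in which the bonds change lies behind, the electronic energy at B3LYP-D3(BJ)/def2-SVP in the gas phase has come to 16.2 kcal/mol below the minimum at the reactant end of the path; C1-N4 measures 2.34 Å (bond order 0.10), N2-C5 measures 2.30 Å (0.11). At 74% of that stretch the path is not yet at its end: the energy there lies 22.4 kcal/mol above the minimum at the product end of the path. The step has a reaction energy that comes to -38.6 kcal/mol between the minima at the two ends of the path, in electronic energy at B3LYP-D3(BJ)/def2-SVP in the gas phase.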